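Bonds to make in `C[Si](C)(C)[N:8]=[N+:1]=[N-:5].Brc1ccc([C:9]#[CH:4])cc1>>C[Si](C)(C)[n:8]1[n:1][n:5][c:9](-c2ccc(Br)cc2)[cH:4]1`: N8-C4 and N5-C9. As drawn, from left to right, this step is a 1,3-dipolar cycloaddition of an azide to an alkyne. Reading the drawing: the chain N8, N1, N5 is the azide, with the trimethylsilyl group on N8. C4 is the terminal carbon of the alkyne and still carries its hydrogen, and C9 carries the bromophenyl ring. N8 bonds to the hydrogen-bearing end and N5 to the aryl-bearing end, so C4 stands between N8 and C9 in the new ring. N8, N1, N5, C9 and C4 make up that ring, five atoms, and N8-N1, N1-N5 and C4-C9 are ring bonds in the product.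

How high is the saddle point that joins the complex of the two partners to this ring? And how much of that height depends on what gets called the barrier: which kind of energy, which method, which medium?

Convention for these notes: what follows is electronic energy at ωB97M-V/def2-TZVP on geometries from B3LYP-D3(BJ)/def2-SVP in the gas phase, with each barrier counted from the complex of the two partners, wherever nothing else is named. On that footing the starting figure is a barrier that comes to 27.1 kcal/mol above the complex of the two partners, in electronic energy at ωB97M-V/def2-TZVP//B3LYP-D3(BJ)/def2-SVP in the gas phase.

Now the kinds of energy, one at a time. Next in line is a barrier that comes to 26.9 kcal/mol above the complex of the two partners, in electronic energy with zero-point energy at ωB97M-V/def2-TZVP//B3LYP-D3(BJ)/def2-SVP in the gas phase. Enthalpy gives a barrier that comes to 26.0 kcal/mol above the complex of the two partners, in enthalpy at ωB97M-V/def2-TZVP//B3LYP-D3(BJ)/def2-SVP in the gas phase. The next quantity is the one that transition-state theory puts into a rate constant. The harmonic treatment comes out as a barrier that comes to 28.6 kcal/mol above the complex of the two partners, in free energy (harmonic, 1 atm) at ωB97M-V/def2-TZVP//B3LYP-D3(BJ)/def2-SVP in the gas phase. The low-mode treatment brings a barrier that comes to 28.0 kcal/mol above the complex of the two partners, in free energy (low modes after Grimme, 1 atm) at ωB97M-V/def2-TZVP//B3LYP-D3(BJ)/def2-SVP in the gas phase. Swapping the standard state, the low-mode version stands at a barrier that comes to 28.0 kcal/mol above the complex of the two partners, in free energy (low modes after Grimme, 1 M) at ωB97M-V/def2-TZVP//B3LYP-D3(BJ)/def2-SVP in the gas phase.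

Next question: how far does the barrier depend on the method? Level after level on the same structures (the saddle point and the minima on both sides, from B3LYP-D3(BJ)/def2-SVP), the barrier in electronic energy above the complex of the two partners in the gas phase reads 24.0 kcal/mol at B3LYP-D3(BJ)/def2-SVP, 22.5 kcal/mol at B3LYP/6-31G(d), 26.0 kcal/mol at M06-2X/6-31G(d), 27.2 kcal/mol at ωB97X-D/def2-SVP and 27.1 kcal/mol at ωB97M-V/def2-TZVP. Taking the geometry's own method as the reference, going from B3LYP-D3(BJ)/def2-SVP to M06-2X/6-31G(d)//B3LYP-D3(BJ)/def2-SVP, in electronic energy in the gas phase, raises the barrier, counted from the complex of the two partners, by 2.0 kcal/mol.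

Last come the continuum models, one solvent at a time. At B3LYP-D3(BJ)/def2-SVP, in electronic energy, the SMD (solvation model based on density) continuum model of toluene in place of the gas phase moves the barrier, counted from the complex of the two partners, by 0.8 kcal/mol: the two values count as about the same. For the other solvent, at B3LYP-D3(BJ)/def2-SVP, in electronic energy, the SMD (solvation model based on density) continuum model of acetonitrile in place of the gas phase moves the barrier, counted from the complex of the two partners, by 0.6 kcal/mol: the two values count as about the same.

Where does the step lead? The ring closure has a reaction energy that comes to -63.7 kcal/mol between the minima at the two ends of the path, in electronic energy at ωB97M-V/def2-TZVP//B3LYP-D3(BJ)/def2-SVP in the gas phase.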